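Which groups sit on the reacting atoms of `O=c1o[cH:6][cH:2][cH:9][cH:7]1.C[C:1]([N+](=O)[O-])=[CH2:4]>>C[C@@:1]1([N+](=O)[O-])[C@H:7]2C(=O)O[C@H:6]([CH:2]=[CH:9]2)[CH2:4]1`? In the ring, C6 carries the ring oxygen and C7 stands next to the carbonyl carbon, while C2 and C9 lie between them and bear only hydrogen. In the alkene, C1 carries a methyl group and the nitro group, and C4 is a bare methylene end.

Which bonds must change? Two bonds form, C7-C1 and C6-C4. C1-C4 drops to a single bond. C2-C6 and C7-C9 drop to single bonds, and C9-C2 rises to a double bond. The step drawn here, read from left to right, is a Diels-Alder reaction of a 2-pyrone with an alkene.

What should the climb to the saddle point cost? The forecaster reasoned that the ring oxygen would push electron density into the diene unit. It expected the nitro group to make the alkene strongly electron-poor, and it thought the resulting charge transfer would lower the barrier. The forecaster argued that two things should work against this: the ring would give up some delocalized stabilization, and the quaternary centre forming at C1 would cost energy in the transition state. It concluded that the barrier should be somewhat above that of a simple activated diene.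

How much energy should the step release? The forecaster reasoned that two pi bonds becoming two sigma bonds should release energy. It expected the lost delocalization and the new quaternary centre to eat into that release, and it concluded that the reaction should be clearly downhill but tempered.

What does the calculation say about the climb? What follows is electronic energy at ωB97M-V/def2-TZVP on geometries from B3LYP-D3(BJ)/def2-SVP in the gas phase wherever nothing else is named, with each barrier counted from the separated molecules. The calculation arrives at a barrier in electronic energy above the separated molecules at ωB97M-V/def2-TZVP//B3LYP-D3(BJ)/def2-SVP in the gas phase that comes to 17.3 kcal/mol. The blind forecast of 20.0 kcal/mol for the barrier in electronic energy above the separated molecules at ωB97M-V/def2-TZVP//B3LYP-D3(BJ)/def2-SVP in the gas phase lies 2.7 kcal/mol over the calculated value.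

Does that figure stay the same on other levels? On the geometries optimised at B3LYP-D3(BJ)/def2-SVP, the saddle point's and those of the minima on both sides, the barrier in electronic energy above the separated molecules in the gas phase comes to 12.0 kcal/mol at B3LYP-D3(BJ)/def2-SVP, 13.6 kcal/mol at M06-2X/6-311+G(d,p), 9.1 kcal/mol at PBE0-D3(BJ)/def2-SVP, 19.8 kcal/mol at ωB97X-D/def2-TZVP and 17.3 kcal/mol at ωB97M-V/def2-TZVP.

How far does each one move from the level of the geometries? Taking them in turn, set against B3LYP-D3(BJ)/def2-SVP, M06-2X/6-311+G(d,p)//B3LYP-D3(BJ)/def2-SVP raises the barrier, counted from the separated molecules, by 1.6 kcal/mol, both in electronic energy in the gas phase. Next, set against B3LYP-D3(BJ)/def2-SVP, PBE0-D3(BJ)/def2-SVP//B3LYP-D3(BJ)/def2-SVP lowers the barrier, counted from the separated molecules, by 2.9 kcal/mol, both in electronic energy in the gas phase. Then, set against B3LYP-D3(BJ)/def2-SVP, ωB97X-D/def2-TZVP//B3LYP-D3(BJ)/def2-SVP raises the barrier, counted from the separated molecules, by 7.8 kcal/mol, both in electronic energy in the gas phase.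

Where does the step lead? The path has a reaction energy in electronic energy between the minima at the two ends of the path at ωB97M-V/def2-TZVP//B3LYP-D3(BJ)/def2-SVP in the gas phase that comes to -24.8 kcal/mol. It also has a reaction energy in electronic energy between the minima at the two ends of the path at B3LYP-D3(BJ)/def2-SVP in the gas phase that comes to -17.2 kcal/mol. The separated molecules give a reaction energy in electronic energy between the separate, relaxed molecules of the two sides at ωB97M-V/def2-TZVP//B3LYP-D3(BJ)/def2-SVP in the gas phase that comes to -31.9 kcal/mol. The blind forecast of -18.0 kcal/mol for the reaction energy in electronic energy between the separate, relaxed molecules of the two sides at ωB97M-V/def2-TZVP//B3LYP-D3(BJ)/def2-SVP in the gas phase lies 13.9 kcal/mol over the calculated value.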